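The bonds to make in `O=[C:8]=[CH:9]Cl.COC=[C:1]=[O:2]>>CO/C=[C:1]1\[C@H:9](Cl)[C:8](=O)[O:2]1` are C9-C1 and C8-O2, and the bonds to take down are C9-C8 and C1-O2, each of which drops to a single bond. Those four changes are the whole job, and no bond breaks outright.

The partners are two ketenes. In the chloroketene `O=[C:8]=[CH:9]Cl` the central carbon is C8, which carries a double bond to its oxygen and another double bond to C9, and C9 carries the chlorine and a hydrogen. In the methoxyketene `COC=[C:1]=[O:2]` the central carbon is C1, with a double bond to O2 and another double bond to the carbon that holds the methoxy group.

Now read both partners against the product `CO/C=[C:1]1\[C@H:9](Cl)[C:8](=O)[O:2]1`. Each ketene hands over one of its two double bonds: the chloroketene gives up its carbon-carbon one and the methoxyketene gives up its carbon-oxygen one. C9 bonds to C1, and O2 bonds to C8. The product holds a four-membered ring of three carbons and one oxygen. C8 keeps its carbonyl oxygen, and C1 keeps its double bond to the carbon with the methoxy group, which leaves that double bond outside the ring. C9 ends up with four single bonds, to chlorine, hydrogen, C1 and C8, and it is a stereocentre as drawn. All three structures are neutral, with no formal charge on any atom. The question for a chemist who wants this ring is plain: how high is the barrier?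

Energies are electronic, at B3LYP-D3(BJ)/def2-SVP; the barrier is counted from the complex of the two partners; each number in a solvent rests on single points at the gas-phase geometries and is set against the gas phase; 0.5 kcal/mol or less counts as about the same. The calculation gives this step a barrier of 18.8 kcal/mol in the gas phase. The step in question joins C9 to C1 and C8 to O2. In the conductor-like model acetonitrile lowers the barrier by 2.7 kcal/mol and toluene lowers it by 1.5 kcal/mol. In SMD acetonitrile lowers the barrier by 3.4 kcal/mol and toluene lowers it by 2.0 kcal/mol. For acetonitrile SMD leaves the barrier 0.7 kcal/mol below the conductor-like model's, the larger of the two gaps between the models. Charges are IAO charges. As drawn, C1 and O2 are the central carbon and the oxygen of the methoxyketene, C8 and C9 are the central carbon and the chlorine-bearing carbon of the chloroketene, and at these atoms C9-C1 and C8-O2 form and C9-C8 and C1-O2 each drop to a single bond. The labelled atoms bear about as much charge, whatever its sign, at the transition state as at the reactant end of the path. Of every 100 steps computed alike whose labelled atoms bear about as much charge, signs aside, at the transition state, acetonitrile in the conductor-like model lowers the barrier in 54, leaves it about the same in 33 and raises it in 13: this step is one of the 54 with the lower barrier; in SMD acetonitrile lowers this step's barrier.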